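Before any number is trusted, it is worth asking what the drawings alone can tell. The first partner is `C[C:9]#[N+:8][O-:3]`: a methyl group sits on C9, C9 is drawn with a triple bond to N8, N8 carries a formal positive charge and O3 a formal negative one. The second partner is `O=[N+]([O-])/[CH:6]=[CH:5]/C(F)(F)F`: a carbon-carbon double bond with a nitro group on C6 and a trifluoromethyl group on C5. The product is `C[C:9]1=[N:8][O:3][C@H:6]([N+](=O)[O-])[C@H:5]1C(F)(F)F`, a ring of five atoms in which the methyl group still stands on C9, the trifluoromethyl group on C5 and the nitro group on C6, next to the ring oxygen.

What has to happen can be read off by comparing the two sides. C9-C5 forms and O3-C6 forms. C9-N8 drops to a double bond, and C5-C6 drops to a single bond. In the transition state the reacting atoms C9, N8, O3, C6 and C5 make up a ring of five atoms.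

That leaves several things open which the drawings do not say. Does the path run through one stage or through several? Where on it does the transition state lie? How long are the two new bonds there, and how high is the top? What is left to do near the product end?

On the number of stages, the calculation finds that the path has a single stage. A statement about position needs a scale and a definition, and so two conventions come in here. For everything said on how far a bond has come, the bond orders are of Wiberg's kind, in the IAO basis. For everything said on height, energies are given in electronic energy at B3LYP-D3(BJ)/def2-SVP in the gas phase, unless something else is named, and a barrier is counted from the complex of the two partners.

Now to the top of the path, where the thing to look at is the pair of contacts between the partners, the carbon-carbon one and the oxygen-carbon one. In the computed path, at 35% of the stretch of the path in which the bonds change the electronic energy at B3LYP-D3(BJ)/def2-SVP in the gas phase is 11.5 kcal/mol above the complex of the two partners, with C9-C5 at 2.18 Å (bond order 0.32), O3-C6 at 2.23 Å (0.24). As to where that leaves the saddle point, judged by how far the bond changes have come, the transition state is early.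

How much weight can one height carry? The path's own value is a barrier of 11.5 kcal/mol in electronic energy above the complex of the two partners at B3LYP-D3(BJ)/def2-SVP in the gas phase. On the same geometry, the second treatment returns a barrier of 14.2 kcal/mol in electronic energy above the complex of the two partners at ωB97M-V/def2-TZVP//B3LYP-D3(BJ)/def2-SVP in the gas phase.

A sceptic also wants each new bond located by itself on the scale. For the carbon-carbon contact, C9-C5 is half changed at 47% of the stretch of the path in which the bonds change. For the oxygen-carbon contact, O3-C6 is half changed at 59% of that stretch.

What remains is the product end. The things to check there are the lengths of the two ring-closing bonds, their bond orders, and where the energy stands relative to the starting complex. Near the close of the path, at 96% of the stretch of the path in which the bonds change the electronic energy at B3LYP-D3(BJ)/def2-SVP in the gas phase is 28.0 kcal/mol below the complex of the two partners, with C9-C5 at 1.58 Å (bond order 0.93), O3-C6 at 1.58 Å (0.87).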